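Start at the reactant end, with the two partners side by side and every bond still as drawn. One partner is `C=CC[N+:9](=[CH2:2])[O-:5]`: a methylene carbon C2 doubly bonded to the positively charged N9, which also carries the negatively charged O5 and an allyl group. The other partner is `O=[N+]([O-])[CH:4]=[CH2:7]`: an alkene made of the methylene end C7 and the carbon C4, and C4 bears the nitro group. The product is `C=CC[N:9]1[CH2:2][CH2:7][C@@H:4]([N+](=O)[O-])[O:5]1`, a saturated ring of five atoms in which N9, C2, C7, C4 and O5 are joined in turn, with the nitro group still on C4 next to the ring oxygen and the allyl group still on N9.

Reading one drawing against the other, two bonds form. C2-C7 forms, carbon to carbon, and O5-C4 forms, oxygen to carbon. C2-N9 drops to a single bond. C7-C4 drops to a single bond as well. The reacting atoms make a ring of five at the transition state, and the calculated path is the endo one.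

That leaves the things a drawing cannot tell. How high is the climb? Where on the path does the top lie? Do the two new bonds close in step, or does one run in front of the other?

Two conventions are needed for what comes next. On energies, barriers are counted from the complex of the two partners; unless something else is named they are given in electronic energy, in the gas phase, at B3LYP-D3(BJ)/def2-SVP. On the bonds, bond orders are Wiberg bond orders in the IAO basis and charges are IAO charges.

Now walk the path from the reactant side, keeping an eye on the two gaps that have to close, from C2 to C7 and from O5 to C4. In the calculation, at 1% of the stretch of the path in which the bonds change the electronic energy at B3LYP-D3(BJ)/def2-SVP in the gas phase is 2.2 kcal/mol above the complex of the two partners, with C2-C7 at 2.65 Å (bond order 0.09), O5-C4 at 2.52 Å (0.07).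

Next comes the top of the hill. As for its place, the transition state lies at 40% of the stretch of the path in which the bonds change. The height of the climb comes out as a barrier of 8.7 kcal/mol in electronic energy above the complex of the two partners at B3LYP-D3(BJ)/def2-SVP in the gas phase. On the same geometries, the second method returns a barrier of 12.9 kcal/mol in electronic energy above the complex of the two partners at ωB97M-V/def2-TZVP//B3LYP-D3(BJ)/def2-SVP in the gas phase.

Beyond the top, the thing to watch is again the pair of closing gaps, and how each stands once the energy has passed the starting mark. On the product side, at 74% of the stretch of the path in which the bonds change the electronic energy at B3LYP-D3(BJ)/def2-SVP in the gas phase is 3.7 kcal/mol below the complex of the two partners, with C2-C7 at 1.62 Å (bond order 0.90), O5-C4 at 1.90 Å (0.61).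

That leaves the question of sequence between the carbon-carbon bond and the carbon-oxygen bond. The computed bond orders settle it: along the path O5-C4 lags behind C2-C7.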